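Reading `F[C@@H:2]([CH2:5][CH:9]=[CH2:7])[CH:1]=[CH2:8]` as drawn: C2 is a saturated carbon that carries the fluorine, and it links a vinyl group (C1 and C8) to an allyl group (C5, C9 and C7). C7 and C8 are both unsubstituted methylene ends. The product is `F/[CH:2]=[CH:1]\[CH2:8][CH2:7][CH:9]=[CH2:5]`, with the fluorine now on a doubly bonded carbon. To get there, C7-C8 forms and C5-C2 breaks. C2-C1 rises to a double bond and C9-C5 rises to a double bond. C1-C8 drops to a single bond and C7-C9 drops to a single bond. The six reacting carbons make a ring of six atoms at the transition state, in the chair shape.

What would one guess from that alone? The forecaster reasoned that fluorine on C2 should help the loosening bond slightly by lone-pair donation. It reasoned that the bare ends C7 and C8 should cost nothing extra in bond formation, so the barrier was expected to lie a little below that of the parent diene. For the reaction energy, the forecaster argued that fluorine on a doubly bonded carbon should be bound more strongly. It thought the more substituted alkene and the cis arrangement would also help, so the step was expected to be clearly downhill.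

Convention for my numbers: barriers are counted from the reactant at its lowest located minimum; unless something else is named they are given in electronic energy, in the gas phase, at ωB97M-V/def2-TZVP//B3LYP-D3(BJ)/def2-SVP. The calculation gives a 38.9 kcal/mol barrier in electronic energy above the reactant at its lowest located minimum at ωB97M-V/def2-TZVP//B3LYP-D3(BJ)/def2-SVP in the gas phase. On the height, the blind forecast of 32.0 kcal/mol for the barrier in electronic energy above the reactant at its lowest located minimum at ωB97M-V/def2-TZVP//B3LYP-D3(BJ)/def2-SVP in the gas phase came out 6.9 kcal/mol too low. On the balance of the two sides, the blind forecast of -5.0 kcal/mol for the reaction energy in electronic energy between the separate, relaxed molecules of the two sides at ωB97M-V/def2-TZVP//B3LYP-D3(BJ)/def2-SVP in the gas phase came out 5.6 kcal/mol too low.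

Now the same saddle point in the other kinds of energy. According to the calculation, going from electronic energy to electronic energy with zero-point energy moves the barrier by 0.6 kcal/mol, which counts as about the same. For the enthalpy, going from electronic energy to enthalpy lowers the barrier by 1.4 kcal/mol. With the harmonic entropy included, going from electronic energy to free energy (harmonic, 1 atm) moves the barrier by 0.8 kcal/mol, which counts as about the same. Note to self on the Grimme treatment: each vibration's entropy is interpolated between a harmonic oscillator and a free rotor, leaning toward the rotor as the vibration gets softer, while zero-point energy and enthalpy stay harmonic. With that treatment, going from electronic energy to free energy (low modes after Grimme, 1 atm) moves the barrier by 0.5 kcal/mol, which counts as about the same. Finally the standard state, where the calculation gives a 39.7 kcal/mol barrier in free energy (harmonic, 1 M) above the reactant at its lowest located minimum at ωB97M-V/def2-TZVP//B3LYP-D3(BJ)/def2-SVP in the gas phase.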